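Let us put on the board what the forecaster could see, and what it could see nothing of. It had the two reactants, `C/[CH:3]=[CH:1]\N` and `C=[CH:7][NH2:6]`, and the single product, `C=[CH:7][CH:3](C)[CH:1](N)[NH2:6]`. It had the list of bonds that change, and it knew the method and the medium. It had no energy, no length and no bond order.

We read the drawings ourselves. C3-C7 forms and C1-N6 forms. N6-C7 breaks. In the reactant C1 and C3 share a double bond, and in the product that bond is drawn single. The reacting atoms C1, C3, C7 and N6 make a ring of four atoms at the transition state.

Now the forecaster's argument. The forecaster reasoned that a four-membered exchange of a sigma bond against a pi bond is geometrically awkward and electronically poorly matched. It reasoned that the carbon-nitrogen bond to be given up is stiffened by conjugation of the nitrogen lone pair into the vinyl group, and that this conjugation would have to be sacrificed. The forecaster judged that the product offers nothing special in return, and that the barrier should therefore be large. It also thought that the amino group on C1 would make C3 the nucleophilic carbon. From that it expected the new carbon-carbon contact to be still long at the saddle point, and it expected the breaking carbon-nitrogen bond to be noticeably stretched there. On position, the forecaster guessed a central transition state.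

We turn to the geometry. The calculation gives lengths of 1.66 Å for C3-C7 and 1.92 Å for C1-N6 and 1.55 Å for N6-C7 at the transition state. For anything beyond lengths we need a convention: the charges are IAO charges and the bond orders are of Wiberg's kind, in the IAO basis, at B3LYP-D3(BJ)/def2-SVP on the data set's geometries. The calculation then gives a bond order of 0.80 for C3-C7 at the transition state, a bond order of 0.50 for C1-N6 and a bond order of 0.84 for N6-C7. The old double bond shows a bond order of 1.04 for C1-C3. On how much of its change each bond has made: C3-C7 stands at 79% of its change in bond order, and C1-N6 stands at 50% of its change in bond order. For the breaking bond, N6-C7 stands at 28% of its change in bond order. Over the set, on average the three forming and breaking bonds stand at 52% of their change in bond order. The charges in the ring come out as a charge of -0.16 e on C3 and a charge of 0.07 e on C1. The migrating nitrogen carries a charge of -0.42 e on N6.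

Now we need energies, and here is how we quote them: energies are given in electronic energy at B3LYP-D3/TZVP in the gas phase, unless something else is named, and a barrier is counted from the separate reactants, each as the data set optimised it on its own. The energies are the RGD1 data set's own, at B3LYP-D3/TZVP; the set assigned the saddle point to this reaction with a trained classifier and reports no path followed from it at a DFT level; bond orders and charges are ours, at B3LYP-D3(BJ)/def2-SVP on the data set's geometries. For the forward direction the calculation gives a barrier of 59.5 kcal/mol in electronic energy at B3LYP-D3/TZVP in the gas phase (above the separate reactants, each as the data set optimised it on its own). Between the two sides it gives a reaction energy of -13.2 kcal/mol in electronic energy at B3LYP-D3/TZVP in the gas phase (between the molecules of the two sides, each as the data set optimised it on its own). For the way back it gives a reverse barrier of 72.7 kcal/mol in electronic energy at B3LYP-D3/TZVP in the gas phase (above the product as the data set optimised it on its own).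

That leaves the verdicts, item by item. On the height: the blind forecast of 45.0 kcal/mol for the barrier in electronic energy at B3LYP-D3/TZVP in the gas phase (above the separate reactants, each as the data set optimised it on its own) came out 14.5 kcal/mol too low. On the forming carbon-carbon bond: the blind forecast of 2.15 Å for C3-C7 at the transition state came out 0.49 Å too long. On the breaking carbon-nitrogen bond: the forecast of 1.95 Å for N6-C7 came out 0.40 Å too long. On where the saddle point lies: the blind forecast that the transition state would be central holds: the saddle point is central.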